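Which bonds have to be made and broken in `C[N+:7]([C-:2](Cl)[CH:9]=[CH2:8])=[CH2:4]>>C[N:7]1[C:2](Cl)=[CH:9][CH2:8][CH2:4]1`, and how high is the barrier?

As drawn, from left to right, this step is a 1,5-electrocyclisation of a C-vinyl azomethine ylide. One bond has to be made, C4-C8, and it joins the two carbon ends of the chain. No bond breaks outright in the drawing; what changes elsewhere is the order of three bonds. N7-C4 drops to a single bond. C9-C8 drops to a single bond as well. C2-C9 rises to a double bond.

Now look at the atoms that carry these changes in the reactant, `[CH2:8]=[CH:9][C-:2](Cl)[N+:7](=[CH2:4])C`. Write the chain out as C4, N7, C2, C9, C8: five atoms in a row, with no ring anywhere in the molecule. C4 is a methylene end, doubly bonded to N7. N7 bears the formal positive charge and carries a methyl group, which stands outside the list of changing bonds. C2 bears the formal negative charge and carries a chlorine atom. The two formal charges sit on neighbouring atoms, and the molecule as a whole is neutral. C9 has one hydrogen and is joined to C2 by a single bond and to C8 by a double bond. C8 is the other methylene end, the terminal carbon of the vinyl group.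

In the product, `C[N:7]1[CH2:4][CH2:8][CH:9]=[C:2]1Cl`, the new C4-C8 bond closes a five-membered ring of N7, C2, C9, C8 and C4. The formal charges are gone: N7 is a neutral ring nitrogen bearing its methyl group, and C2 bears the chlorine atom and stands in the ring's one double bond, to C9.

Electronic energies in the gas phase, barriers from the reactant at its lowest located minimum; both levels on geometries from B3LYP-D3(BJ)/def2-SVP. This step's barrier is 12.1 kcal/mol at B3LYP-D3(BJ)/def2-SVP and 12.9 kcal/mol at B3LYP-D3(BJ)/def2-TZVP: it moves by +0.8 kcal/mol. That move has a median of +0.5 kcal/mol in its class (49 steps computed alike) and runs from +0.3 kcal/mol to +1.0 kcal/mol in eight of ten: this step lies inside that span. The class's median move, +0.5 kcal/mol, is small: what counts on a next step of this class computed alike is the allowance: the barrier at B3LYP-D3(BJ)/def2-SVP with the median added came within 0.5 kcal/mol of the barrier at B3LYP-D3(BJ)/def2-TZVP in eight of ten or more of these steps. For this step too the sum came within the allowance: 12.6 kcal/mol, 0.3 kcal/mol from its barrier at B3LYP-D3(BJ)/def2-TZVP; with nothing added the two barriers lie 0.8 kcal/mol apart; this step is itself among the 49 steps counted.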